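Student: When someone quotes a barrier for this ring closure, how does the number depend on the level that stands behind it?

Tutor: Let us start with the molecule itself and come to the numbers afterwards. The reactant is `C[c:4]1[nH][c:5](O)[c:2](N)[n:6]1`, a five-membered ring holding two nitrogens. C4 bears a methyl group and sits between the ring nitrogen that carries a hydrogen and N6. C5 bears a hydroxyl group and is bonded to that same hydrogen-bearing nitrogen and to C2. C2 bears an amino group and is bonded to N6. In the ring as drawn, C4 and C5 are not bonded to each other; the hydrogen-bearing nitrogen lies between them.

Now look at the product, `C[C:4]12N[C:5]1(O)[C:2](N)=[N:6]2`. Here C5-C4 forms, a bond across the old ring, so the product is bicyclic: a three-membered ring made of C4, C5 and the nitrogen with its hydrogen, joined along the new bond to a four-membered ring made of C4, C5, C2 and N6. Both bridgehead carbons now carry four single bonds. In the drawn product C2-N6 is a double bond, and the methyl, hydroxyl and amino groups stay on the atoms that held them.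

That is all the drawing tells us. How high is the saddle point for tying C4 to C5? What does the bicyclic product cost against the ring we began with? And how does each answer differ from one level to another? Before any energy, the convention: energies are given in electronic energy at B3LYP-D3(BJ)/def2-SVP in the gas phase, unless something else is named, and a barrier is counted from the minimum at the reactant end of the path.

We begin with the product. For it the calculation finds a reaction energy in electronic energy between the minima at the two ends of the path at B3LYP-D3(BJ)/def2-SVP in the gas phase that comes to 71.5 kcal/mol.

Next the saddle point, taken through all four levels in one go: with the saddle point and the minima on both sides kept as optimised at B3LYP-D3(BJ)/def2-SVP, the barrier in electronic energy above the minimum at the reactant end of the path in the gas phase comes to 93.6 kcal/mol at B3LYP-D3(BJ)/def2-SVP, 93.9 kcal/mol at B3LYP/def2-SVP, 91.1 kcal/mol at M06-2X/def2-TZVP and 89.7 kcal/mol at ωB97M-V/def2-TZVP.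

The two levels that share a name apart from the dispersion term can be set side by side: at B3LYP-D3(BJ)/def2-SVP, in electronic energy, the D3(BJ) dispersion term moves the barrier, counted from the minimum at the reactant end of the path, by 0.3 kcal/mol, which counts as about the same.

Two single-point levels remain. For one of them, in electronic energy in the gas phase, the change from B3LYP-D3(BJ)/def2-SVP to M06-2X/def2-TZVP//B3LYP-D3(BJ)/def2-SVP lowers the barrier, counted from the minimum at the reactant end of the path, by 2.5 kcal/mol. The product end of the path has there a reaction energy in electronic energy between the minima at the two ends of the path at M06-2X/def2-TZVP//B3LYP-D3(BJ)/def2-SVP in the gas phase that comes to 66.2 kcal/mol.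

For the other, in electronic energy in the gas phase, the change from B3LYP-D3(BJ)/def2-SVP to ωB97M-V/def2-TZVP//B3LYP-D3(BJ)/def2-SVP lowers the barrier, counted from the minimum at the reactant end of the path, by 4.0 kcal/mol. Its value for the bicyclic product is a reaction energy in electronic energy between the minima at the two ends of the path at ωB97M-V/def2-TZVP//B3LYP-D3(BJ)/def2-SVP in the gas phase that comes to 64.6 kcal/mol.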